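`[CH:7]#[N+:3][NH-:8].CCOC(=O)[CH:5]=[C:1](C)C`

The ring in which the bonds change has five atoms: C7, N3 and N8 of one partner, C5 and C1 of the other. The reaction as drawn is `[CH:7]#[N+:3][NH-:8].CCOC(=O)[CH:5]=[C:1](C)C>>CCOC(=O)[C@H:5]1[NH:8][N:3]=[CH:7][C:1]1(C)C`. As drawn, from left to right, this step is a 1,3-dipolar cycloaddition of a nitrile imine to an alkene.

One partner is `[CH:7]#[N+:3][NH-:8]`. Its chain runs C7, N3, N8, with N3 in the middle. C7 carries one hydrogen and is joined to N3 by a triple bond as drawn. N3 bears the formal positive charge, and N8 carries one hydrogen and the formal negative charge. The other partner is `CCOC(=O)[CH:5]=[C:1](C)C`, whose carbon-carbon double bond is C1-C5. C5 carries one hydrogen and the ester group, and C1 carries two methyl groups.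

Now compare the two sides of the arrow. Two bonds form, C7-C1 and N8-C5, and they join the ends of the chain to the two carbons of the double bond. C1-C5 drops to a single bond. The product, `CCOC(=O)[C@H:5]1[NH:8][N:3]=[CH:7][C:1]1(C)C`, is a five-membered ring with no formal charges. Read around that ring, the atoms run C5, N8, N3, C7, C1, and C1 closes back onto C5. C7-N3 is drawn there as a double bond, C1 bears both methyl groups, and C5 bears the ester group.

The drawing leaves the path itself open, and the calculation has to speak to it. Unless the sentence names something else, read every energy as electronic energy at B3LYP-D3(BJ)/def2-SVP in the gas phase and every barrier as measured from the complex of the two partners. The bond orders are of Wiberg's kind, in the IAO basis and the charges are IAO charges.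

Where along the stretch does the transition state lie? The transition state is reached at 30% of the stretch of the path in which the bonds change. The atoms to watch are C7 and C1 on the one side, N8 and C5 on the other: the point at 30% of the stretch of the path in which the bonds change has an electronic energy at B3LYP-D3(BJ)/def2-SVP in the gas phase of 13.4 kcal/mol above the complex of the two partners, with 2.19 Å for C7-C1 (bond order 0.31), 2.52 Å for N8-C5 (0.19). For the step the calculation finds a barrier of 13.4 kcal/mol above the complex of the two partners, in electronic energy at B3LYP-D3(BJ)/def2-SVP in the gas phase. Beside it stands a barrier of 14.4 kcal/mol above the complex of the two partners, in electronic energy at ωB97M-V/def2-TZVP//B3LYP-D3(BJ)/def2-SVP in the gas phase.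

How far have the bond changes come at the transition state? Judged by how far the bond changes have come at the transition state, 25% on average (under 40% early, over 60% late), the transition state is early; the per cent of the stretch says where it lies on the way, which is another measure.

Do C7-C1 and N8-C5 change together or one after the other? Along the path N8-C5 lags behind C7-C1. Bond by bond, C7-C1 reaches half of its change at 41% of the stretch of the path in which the bonds change, and N8-C5 reaches half of its change at 57% of that stretch. The path runs in one stage.

Then C7-C1 and N8-C5 are the bonds to read once more: the point at 98% of the stretch of the path in which the bonds change has an electronic energy at B3LYP-D3(BJ)/def2-SVP in the gas phase of 35.8 kcal/mol below the complex of the two partners, with 1.53 Å for C7-C1 (bond order 0.96), 1.64 Å for N8-C5 (0.89). The path goes on beyond the point at 98% of that stretch: the energy there is still 13.0 kcal/mol above the minimum at the product end of the path. The step as a whole has a -48.8 kcal/mol reaction energy between the minima at the two ends of the path, in electronic energy at B3LYP-D3(BJ)/def2-SVP in the gas phase. This step's reaction energy is better taken from ωB97M-V/def2-TZVP, which on the same geometries gives -58.4 kcal/mol.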